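`C=C/[CH:5]=[N+:7](/C)[CH2-:4].CS[C:8]#[C:6]C`

The ring in which the bonds change holds five atoms, C4, N7, C5, C8 and C6, in the reaction `C=C/[CH:5]=[N+:7](/C)[CH2-:4].CS[C:8]#[C:6]C>>C=C[C@@H:5]1[N:7](C)[CH2:4][C:6](C)=[C:8]1SC`. Three of these atoms, C5, N7 and C4, form a chain in a molecule that is neutral overall. N7 carries the positive charge and a methyl group; it is double-bonded to C5 and single-bonded to C4. C4 is a methylene end with the negative charge. C5 holds one hydrogen and a vinyl group, which is drawn trans to the methyl group on N7. The other molecule is an alkyne: C6 and C8 share the triple bond, C6 bears a methyl group, and C8 bears a methylthio group. The two molecules join at both ends of the chain. C5-C8 forms between the vinyl-bearing carbon and the sulfur-bearing carbon, and C4-C6 forms between the methylene end and the methyl-bearing carbon. C5-N7 drops to a single bond, and C8-C6 drops to a double bond. The product is an uncharged five-membered ring with one nitrogen: N7 is a tertiary amine nitrogen, C4 a ring methylene, C5 a stereocentre with four different neighbours, and C6 and C8 the two carbons of the ring's double bond.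

Of this reaction's class 33 reactions are computed by us and summarised on a card (the numbers of one class's reactions, counted together); each is, as drawn, a 1,3-dipolar cycloaddition of an azomethine ylide to an alkyne; without exception they pair an azomethine ylide with ethyne or a disubstituted alkyne; where a reaction has more than one path, the card counts the one that takes the dipole in the form with the group on its substituted carbon end trans to its N-methyl group. The level is ωB97M-V/def2-TZVP//B3LYP-D3(BJ)/def2-SVP in the gas phase, the energies are electronic, and a barrier counts from the separated molecules. The card's median barrier is 1.2 kcal/mol, and eight of ten of its barriers lie between -4.0 kcal/mol and 3.3 kcal/mol; where a barrier bears a minus sign the saddle point lies below the separated molecules. As an estimate for a member left out, the median of the others has a mean absolute error of 2.0 kcal/mol; for 58% of the members it lies within two kcal/mol. The other members' median gives this reaction 1.2 kcal/mol. The calculation on this reaction itself puts the barrier at 0.5 kcal/mol. Of the card's barriers eight in ten fill a range, and this one lies inside it. The estimate stands 0.7 kcal/mol too high, which is smaller than the 2.0 kcal/mol that the card errs by on the mean. The two forming bonds go by length on the card: the shorter of each reaction with the shorter ones, the longer with the longer; at the saddle point, the shorter forming bond (C4-C6 here) spans 2.28 Å to 2.46 Å over the card's middle eight tenths, is estimated at 2.37 Å and calculated at 2.33 Å; the longer forming bond (C5-C8 here) spans 2.49 Å to 2.73 Å over the card's middle eight tenths, is estimated at 2.56 Å and calculated at 2.67 Å.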